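`CC(C)/[CH:2]=[S+:3]/[O-:6].COC[CH:9]=[CH2:5]`

C2-C9 and O6-C5 are the two bonds that have to form in `CC(C)/[CH:2]=[S+:3]/[O-:6].COC[CH:9]=[CH2:5]>>COC[C@@H:9]1[C@H:2](C(C)C)[S:3][O:6][CH2:5]1`. C2-S3 drops to a single bond, and C9-C5 drops to a single bond, in the same step. C2 carries the isopropyl group, and C9 carries the methoxymethyl group.

As drawn, from left to right, this step is a 1,3-dipolar cycloaddition of a sulfine (a thiocarbonyl oxide) to an alkene.

This sulfine has two forms, and this step starts from the one with the larger group on carbon across from the oxygen; its barrier and reaction energy count from that form alone.

The transition state is endo, with its reacting atoms in a ring of five atoms. How high does it stand, and what number does each kind of energy attach to this one saddle point?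

Unless something else is named, barriers are counted from the separated molecules and given in electronic energy, in the gas phase, at ωB97M-V/def2-TZVP//B3LYP-D3(BJ)/def2-SVP. The calculation places the step at a 20.6 kcal/mol barrier above the separated molecules, in electronic energy at ωB97M-V/def2-TZVP//B3LYP-D3(BJ)/def2-SVP in the gas phase.

What happens once zero-point energy enters the count? The same saddle point then stands at a 22.1 kcal/mol barrier above the separated molecules, in electronic energy with zero-point energy at ωB97M-V/def2-TZVP//B3LYP-D3(BJ)/def2-SVP in the gas phase.

And in enthalpy? The step shows a 21.4 kcal/mol barrier above the separated molecules, in enthalpy at ωB97M-V/def2-TZVP//B3LYP-D3(BJ)/def2-SVP in the gas phase.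

What does free energy make of it? The harmonic treatment at the pressure standard gives a 35.4 kcal/mol barrier above the separated molecules, in free energy (harmonic, 1 atm) at ωB97M-V/def2-TZVP//B3LYP-D3(BJ)/def2-SVP in the gas phase.

The soft vibrations can be handled differently. The treatment of low modes after Grimme gives each vibration an entropy between that of a harmonic oscillator and that of a free rotor, the softer the vibration the closer to the rotor, while zero-point energy and enthalpy stay harmonic. Applied to this saddle point, it yields a 36.0 kcal/mol barrier above the separated molecules, in free energy (low modes after Grimme, 1 atm) at ωB97M-V/def2-TZVP//B3LYP-D3(BJ)/def2-SVP in the gas phase.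

What remains is the standard state. The harmonic treatment now gives a 33.5 kcal/mol barrier above the separated molecules, in free energy (harmonic, 1 M) at ωB97M-V/def2-TZVP//B3LYP-D3(BJ)/def2-SVP in the gas phase. With low modes after Grimme, the step stands at a 34.1 kcal/mol barrier above the separated molecules, in free energy (low modes after Grimme, 1 M) at ωB97M-V/def2-TZVP//B3LYP-D3(BJ)/def2-SVP in the gas phase.

Where does the step lead? It ends in the five-membered ring `COC[C@H:9]1[CH2:5][O:6][S:3][C@H:2]1C(C)C`, which joins C2, S3, O6, C5 and C9. The geometry level gives a reaction energy that comes to -33.2 kcal/mol between the minima at the two ends of the path, in electronic energy at B3LYP-D3(BJ)/def2-SVP in the gas phase. The step also has a reaction energy that comes to -28.3 kcal/mol between the minima at the two ends of the path, in electronic energy at ωB97M-V/def2-TZVP//B3LYP-D3(BJ)/def2-SVP in the gas phase.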